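`COCC[N+:2]([B-:7](F)(F)[CH2:4][CH:8]=[CH2:9])=[CH2:5]>>COCC[N:2]([B:7](F)F)[CH2:5][CH2:9][CH:8]=[CH2:4]`

`F[B-:7](F)([CH2:4][CH:8]=[CH2:9])[N+:2](Cc1ccco1)=[CH2:5]>>F[B:7](F)[N:2](Cc1ccco1)[CH2:5][CH2:9][CH:8]=[CH2:4]`

One class holds both reactions shown: taken from left to right as drawn, either one is a transfer of the allyl group from boron to the imine carbon within the adduct of an allylborane with an imine, over a ring of six, giving an aminoborane.

The methoxymethyl member and the 2-furyl member differ in one group: a methoxymethyl group in the former, a 2-furyl ring in the latter, each bonded to a methylene carbon that is itself bonded to N2. On the left-hand side of each reaction stands a single molecule, the adduct. N2 bears a formal positive charge and is bonded to that methylene carbon, to B7 and, by a double bond, to the terminal carbon C5. B7 bears a formal negative charge and carries two fluorine atoms and the allyl chain of C4, C8 and C9, bonded through C4. On the right-hand side of each reaction stands a single neutral molecule, the aminoborane, in which C5, C9, C8 and C4 form an open chain on N2. In both reactions the C9-C5 bond is new and the C4-B7 bond is gone. C9-C8 drops to a single bond, N2-C5 drops to a single bond, and C8-C4 rises to a double bond. On each side the changed group stands on none of the atoms whose bonds change and next to none of them: one methylene carbon lies between it and N2.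

Right-hand side less left-hand side, taken between the reactant and the product, each at its lowest located minimum: that is either member's reaction energy; lower means more negative or less positive, and a lower member is named only where the two differ by more than 1.0 kcal/mol; neither kind of energy has structures of its own: structures and harmonic frequencies are those of B3LYP-D3(BJ)/def2-SVP; what is compared throughout is the reaction energy at B3LYP-D3(BJ)/def2-SVP in the gas phase; free energy is meant at 298.15 K, with each molecule as an ideal gas at 1 atm. For the reaction energy in electronic energy the calculation returns -22.5 kcal/mol for the methoxymethyl member and -24.4 kcal/mol for the 2-furyl member: the 2-furyl member is lower in reaction energy by 1.9 kcal/mol. In free energy the reaction energy of the methoxymethyl member is -21.4 kcal/mol and that of the 2-furyl member -23.0 kcal/mol; the 2-furyl member's reaction energy is the lower of the two, by 1.6 kcal/mol. The difference, the 2-furyl member's reaction energy less the methoxymethyl member's, is what a formal exchange would cost or give: the 2-furyl member's reaction forwards together with the methoxymethyl member's backwards. Between electronic energy and free energy the shifts in reaction energy are +1.1 kcal/mol for the methoxymethyl member, +1.4 kcal/mol for the 2-furyl member; the difference between the two changes by 0.3 kcal/mol, from -1.9 kcal/mol to -1.6 kcal/mol. From 134 reactions of this class 182 pairs were formed and counted: signs aside, the median is 1.7 kcal/mol for a reaction energy's shift and 0.5 kcal/mol for a difference's change, and 0.9 kcal/mol bounds the change in eight pairs out of ten; 102 pairs can be ranked in electronic energy, and in free energy the ranking is unchanged in 87, reversed in none and lost, as too close, in 15; the pairs counted for the class include this pair. For one more pair from the class, take the difference in free energy to be its value in electronic energy: within 0.9 kcal/mol of that value eight times out of ten; of the 102 ranked pairs the ranking survives in 87; a difference changes by 0.5 kcal/mol in the median, a reaction energy on its own shifts by 1.7 kcal/mol: at least twice as much; the accuracy of the harmonic treatment is not what these counts test. Carried over unchanged, this pair's difference would be off by 0.3 kcal/mol, within the 0.9 kcal/mol allowed; and the 2-furyl member keeps the lower reaction energy from electronic energy to free energy.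

How often such an estimate holds was counted on some computed cases of the class; for further cases it may hold less often.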